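The molecule `N[C:5](N)=[N:7]O` carries two amino groups on C5 and a hydroxyl group on N7, and C5 and N7 are joined by a double bond. In `C[CH2:3][CH3:4]`, C3 bears a methyl group and C4 is a terminal carbon, and these two carbons are neighbours. Each of them gives up one hydrogen: H3 leaves C3 for C5, and H4 leaves C4 for N7. The bonds C3-H3 and C4-H4 break, while H3-C5 and H4-N7 form. C3-C4 rises to a double bond, which gives `C=CC`, and C5-N7 drops to a single bond, which gives `NC(N)NO`.

At the saddle point of this step the reacting atoms form a ring of six atoms. That saddle point and the minima on both sides were optimised at B3LYP-D3(BJ)/def2-SVP in the gas phase, and every other level discussed here is a single point on those geometries. How high is the barrier at the geometry's own level? What do the other levels give for the same structures, and how far do their barriers stand from that first value?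

Unless something else is named, an energy here is an electronic energy at B3LYP-D3(BJ)/def2-SVP in the gas phase, and a barrier is counted from the separated molecules. For this step the calculation arrives at a 61.9 kcal/mol barrier in electronic energy above the separated molecules at B3LYP-D3(BJ)/def2-SVP in the gas phase. The first single point yields a 68.3 kcal/mol barrier in electronic energy above the separated molecules at B3LYP/def2-SVP//B3LYP-D3(BJ)/def2-SVP in the gas phase. A second functional and a second basis set enter with a 69.6 kcal/mol barrier in electronic energy above the separated molecules at M06-2X/def2-TZVP//B3LYP-D3(BJ)/def2-SVP in the gas phase. The remaining single point delivers a 70.4 kcal/mol barrier in electronic energy above the separated molecules at ωB97M-V/def2-TZVP//B3LYP-D3(BJ)/def2-SVP in the gas phase.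

The two sides of the step can be set against each other in the same way. The geometry's own level yields a reaction energy in electronic energy between the separate, relaxed molecules of the two sides at B3LYP-D3(BJ)/def2-SVP in the gas phase that comes to 29.4 kcal/mol. The first single point returns a reaction energy in electronic energy between the separate, relaxed molecules of the two sides at B3LYP/def2-SVP//B3LYP-D3(BJ)/def2-SVP in the gas phase that comes to 29.8 kcal/mol. The second has a reaction energy in electronic energy between the separate, relaxed molecules of the two sides at M06-2X/def2-TZVP//B3LYP-D3(BJ)/def2-SVP in the gas phase that comes to 26.1 kcal/mol. The third has a reaction energy in electronic energy between the separate, relaxed molecules of the two sides at ωB97M-V/def2-TZVP//B3LYP-D3(BJ)/def2-SVP in the gas phase that comes to 26.4 kcal/mol.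

How far, then, does each single point stand from the geometry's own level for the barrier? Set against B3LYP-D3(BJ)/def2-SVP, B3LYP/def2-SVP//B3LYP-D3(BJ)/def2-SVP raises the barrier, counted from the separated molecules, by 6.4 kcal/mol, both in electronic energy in the gas phase. For the second single point, set against B3LYP-D3(BJ)/def2-SVP, M06-2X/def2-TZVP//B3LYP-D3(BJ)/def2-SVP raises the barrier, counted from the separated molecules, by 7.6 kcal/mol, both in electronic energy in the gas phase. Finally, set against B3LYP-D3(BJ)/def2-SVP, ωB97M-V/def2-TZVP//B3LYP-D3(BJ)/def2-SVP raises the barrier, counted from the separated molecules, by 8.5 kcal/mol, both in electronic energy in the gas phase.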